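Start with the ring of five reacting atoms at the saddle point of this reaction, `C[Si](C)(C)[CH:1]=[N+:7]=[N-:9].C[C:8]#[C:6]c1ncco1>>C[Si](C)(C)[C@@H:1]1[N:7]=[N:9][C:6](c2ncco2)=[C:8]1C`: C1, N7, N9, C6 and C8. Where do these atoms come from? Look at the two partners on the left of the arrow. C1, N7 and N9 form the chain of the diazo compound, and C1 carries the trimethylsilyl group and one hydrogen. C8 and C6 are the two carbons of the alkyne: C8 carries the methyl group, and C6 carries the oxazole ring.

As drawn, from left to right, this step is a 1,3-dipolar cycloaddition of a diazo compound to an alkyne.

Which bonds must you draw to get from left to right? C1-C8 forms, and N9-C6 forms. Those two new bonds join the partners, so a new ring closes. In the drawing, C1-N7 drops to a single bond, and C8-C6, a triple bond in the alkyne, drops to a double bond.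

The saddle point and the minima on both sides were optimised at B3LYP-D3(BJ)/def2-SVP in the gas phase, and every other level you meet here is a single point on those geometries. Now ask three questions. How high is the barrier? How large is the reaction energy? And how far do these numbers differ from level to level? You will take the levels one functional after another, one basis set after another.

What follows is electronic energy at B3LYP-D3(BJ)/def2-SVP in the gas phase, with each barrier counted from the complex of the two partners, wherever nothing else is named. Begin where the geometries were found: the calculation shows a barrier that comes to 23.0 kcal/mol in electronic energy above the complex of the two partners at B3LYP-D3(BJ)/def2-SVP in the gas phase. For the full step you get a reaction energy of -48.7 kcal/mol in electronic energy between the minima at the two ends of the path at B3LYP-D3(BJ)/def2-SVP in the gas phase.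

What happens if you take the dispersion term away? You are left with a barrier that comes to 25.0 kcal/mol in electronic energy above the complex of the two partners at B3LYP/def2-SVP//B3LYP-D3(BJ)/def2-SVP in the gas phase. The step as a whole then shows a reaction energy of -45.9 kcal/mol in electronic energy between the minima at the two ends of the path at B3LYP/def2-SVP//B3LYP-D3(BJ)/def2-SVP in the gas phase. At B3LYP-D3(BJ)/def2-SVP, in electronic energy, the D3(BJ) dispersion term lowers the barrier, counted from the complex of the two partners, by 2.0 kcal/mol.

Put the dispersion term back and change the basis set. Now you read a barrier that comes to 23.1 kcal/mol in electronic energy above the complex of the two partners at B3LYP-D3(BJ)/def2-TZVP//B3LYP-D3(BJ)/def2-SVP in the gas phase. For the full step the result is a reaction energy of -44.5 kcal/mol in electronic energy between the minima at the two ends of the path at B3LYP-D3(BJ)/def2-TZVP//B3LYP-D3(BJ)/def2-SVP in the gas phase. In electronic energy in the gas phase, the change from B3LYP-D3(BJ)/def2-SVP to B3LYP-D3(BJ)/def2-TZVP//B3LYP-D3(BJ)/def2-SVP moves the barrier, counted from the complex of the two partners, by 0.1 kcal/mol: the two values count as about the same.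

What about a different functional? It comes here with two basis sets, and you can take them in turn. The first gives a barrier that comes to 23.8 kcal/mol in electronic energy above the complex of the two partners at M06-2X/6-31G(d)//B3LYP-D3(BJ)/def2-SVP in the gas phase. The step as a whole comes out with a reaction energy of -55.2 kcal/mol in electronic energy between the minima at the two ends of the path at M06-2X/6-31G(d)//B3LYP-D3(BJ)/def2-SVP in the gas phase. In electronic energy in the gas phase, the change from B3LYP-D3(BJ)/def2-SVP to M06-2X/6-31G(d)//B3LYP-D3(BJ)/def2-SVP moves the barrier, counted from the complex of the two partners, by 0.8 kcal/mol: the two values count as about the same.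

And the second basis set? Here you find a barrier that comes to 24.1 kcal/mol in electronic energy above the complex of the two partners at M06-2X/6-311+G(d,p)//B3LYP-D3(BJ)/def2-SVP in the gas phase. For the full step you have a reaction energy of -51.0 kcal/mol in electronic energy between the minima at the two ends of the path at M06-2X/6-311+G(d,p)//B3LYP-D3(BJ)/def2-SVP in the gas phase. In electronic energy in the gas phase, the change from B3LYP-D3(BJ)/def2-SVP to M06-2X/6-311+G(d,p)//B3LYP-D3(BJ)/def2-SVP raises the barrier, counted from the complex of the two partners, by 1.1 kcal/mol.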